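`Cl[C:5]([CH:2]=[C:10]=[O:9])=[O:8].C[C:7](c1cc(F)cc(F)c1)=[O:6]`

Note to self, reading the drawing before anything else. The acid chloride group, C5 with its chlorine and O8, stands right next to C2, and C2 is the inner end of the ketene unit, whose outer part is C10 and O9. In the other molecule the ketone carbon C7 carries a methyl group and a phenyl ring with fluorine at both meta positions, and O6 is the ketone oxygen.

The whole step as drawn: `Cl[C:5]([CH:2]=[C:10]=[O:9])=[O:8].C[C:7](c1cc(F)cc(F)c1)=[O:6]>>C[C@:7]1(c2cc(F)cc(F)c2)[O:8][C:5](Cl)=[CH:2][C:10](=[O:9])[O:6]1`

As drawn, from left to right, this step is a [4+2] cycloaddition of an alpha-oxoketene with a carbonyl compound to a 1,3-dioxin-4-one.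

Two separate molecules stand on the left, the ketene with its acid chloride group and the aryl methyl ketone. On the right stands one molecule with a six-membered ring. Two bonds form. O8-C7 is a new bond from the acid chloride oxygen to the ketone carbon, and C10-O6 is a new bond from the ketone oxygen to the ketene carbon. No bond breaks. C7-O6 drops to a single bond, O8-C5 drops to a single bond, and C2-C10 drops to a single bond. C5-C2 rises to a double bond. The acid chloride group is gone: C5 is now a chlorine-bearing alkene carbon. The ketene unit is gone too: C10, with O9 and O6, is now part of an ester group. C7 has four neighbours on the right where it has three on the left, two of them ring oxygens, and the product is drawn with a defined configuration at C7.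

In this class two molecules become one; the level is B3LYP-D3(BJ)/def2-SVP in the gas phase, for geometries and harmonic frequencies too; each reaction energy is the difference between the separate, relaxed molecules of the two sides: what the product side has, less what the reactant side has; 298.15 K, every species an ideal gas at 1 atm.

A correction of +18.6 kcal/mol leads from this step's reaction energy of -17.5 kcal/mol in electronic energy to 1.1 kcal/mol in free energy.

By itself the entropy term is +15.8 kcal/mol: of two molecules' translation and rotation only one molecule's is left in the product; zero-point energy and thermal enthalpy make up the other +2.8 kcal/mol of the correction.

Class aside, over 22,021 computed steps in which two molecules become one, none larger than 28 non-hydrogen atoms, the middle one of the corrections is +18.1 kcal/mol; four in five stay between +16.1 kcal/mol and +19.7 kcal/mol; where no class is known, add 18.1 kcal/mol to the electronic reaction energy and keep a margin of 2.0 kcal/mol. That margin comes from the classes counted, most of them cycloadditions, and does not hold for every class: many steps that join two molecules add only about 15 kcal/mol.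

In this one class 473 steps are counted: median correction +19.7 kcal/mol, four fifths of them between +18.8 kcal/mol and +20.5 kcal/mol; this step's own correction lies under that range.

On a further step of the class the estimate of the reaction energy in free energy is its electronic reaction energy plus 19.7 kcal/mol, give or take 0.9 kcal/mol (how far that range reaches from its median); a margin here is on the correction alone, not on the reaction energy's own accuracy.

For this step the count of molecules alone leads to 0.6 kcal/mol, the calculation to 1.1 kcal/mol: a gap of 0.5 kcal/mol, inside the count's margin of 2.0 kcal/mol.

With the class's median instead, -17.5 kcal/mol plus 19.7 kcal/mol makes 2.2 kcal/mol, 1.1 kcal/mol away from the computed 1.1 kcal/mol, outside the class's margin of 0.9 kcal/mol; on this step the rule by the count of molecules is the closer of the two.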